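How far along its path does the saddle point of this step lie, and how does that stand beside other steps of its class?

Let us begin with the groups that sit on and next to the reacting atoms, as the drawing gives them: `COC(OC)[C:4]([CH:7]=[CH2:6])=[N+:2]=[N-:3]>>COC(OC)[C:4]1=[CH:7][CH2:6][N:3]=[N:2]1`.

As drawn, from left to right, this step is a 1,5-electrocyclisation of a vinyldiazo compound to a 3H-pyrazole.

Now read the reactant atom by atom. C4 is the carbon of the diazo group, and it carries no hydrogen. Its three neighbours are N2, C7 and the central carbon of a dimethoxymethyl group, which bears one hydrogen and two methoxy groups. That group sits on C4 on both sides of the arrow, and none of its bonds is among those that change. C7 carries one hydrogen and C6 carries two, so the vinyl group on C4 finishes in a bare methylene end at C6. N2 is the central nitrogen of the diazo group, with a formal positive charge. N3 is the terminal nitrogen, with a formal negative charge, and its only neighbour in the reactant is N2. The reacting atoms thus run in a chain: N3, N2, C4, C7, C6.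

The two ends of that chain are N3 and C6, and C6-N3 is the new bond that forms. No bond breaks as drawn. C6-C7, a double bond in the reactant, drops to a single bond. C7-C4, a single bond in the reactant, rises to a double bond. The carbon-nitrogen bond of the diazo group is drawn double on the left and single on the right, while N2-N3 is drawn double on both sides.

The product carries no formal charges. Its ring holds five atoms, with the two nitrogens side by side. In that ring, C6 has become a methylene group between C7 and N3, C7 keeps its one hydrogen, and C4 bears the dimethoxymethyl group between N2 and C7. The question now is how far C6-N3 has come at the saddle point.

How far a bond has come means the share that it has made of its change in Wiberg bond order between the path's two ends; energies are electronic, at B3LYP-D3(BJ)/def2-SVP, in the gas phase, counted from the minimum at the reactant end of the path.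

The step has a barrier of 24.9 kcal/mol and a reaction energy of -7.1 kcal/mol.

The saddle point in numbers: C6-N3 2.21 Å (bond order 0.46).

The 58 steps of its class, computed alike, have a median of 41% for how far the forming bond has come at the saddle point, and eight of ten lie between 38% and 43%; here it is 40%: this step lies inside that span.

Up to a reaction energy of -2.4 kcal/mol, their median, these steps make up the half with the lower reaction energies, with saddle points at a median of 40%; the other half at 42%: in this class the bonds have come less far at the saddle points of the steps with the lower reaction energies; this step is of the half with the lower reaction energies.

Beside two other classes computed alike, from the most downhill on, each with its median reaction energy and the median of how far the bonds have come at its saddle points: 46 steps of the kind a 1,3-dipolar cycloaddition of a nitrile ylide to an alkyne: -91.5 kcal/mol, 16%; 174 steps of the kind a 6 pi electrocyclic ring closure: -22.7 kcal/mol, 40%; this step's own class, 58 steps: -2.4 kcal/mol, 41%. B3LYP-D3(BJ)/def2-SVP puts this step's reaction energy too high: on the same geometries ωB97M-V/def2-TZVP gives -14.8 kcal/mol. At ωB97M-V/def2-TZVP the median reaction energy for this step's class would be about -9 kcal/mol in place of -2.4 kcal/mol.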